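The bonds that have to be made and broken carry their atom labels in the reaction as drawn: `COc1cccc([C@:4]2(C)[CH2:7][C:5](=O)[O:9]2)c1>>COc1cccc([C:4](C)=[O:9])c1.O=[C:5]=[CH2:7]`. As drawn, from left to right, this step is a [2+2] cycloreversion of a beta-lactone to a ketene and a carbonyl compound.

The starting material `COc1cccc([C@:4]2(C)[CH2:7][C:5](=O)[O:9]2)c1` is a beta-lactone, built around a four-membered ring of C4, C7, C5 and O9. Reading round that ring, C4 is joined to C7, a methylene carbon with two hydrogens. C7 is joined to the carbonyl carbon C5, C5 is joined to the ring oxygen O9, and O9 closes back onto C4. C5 also carries the carbonyl oxygen, which stands outside the ring and has no label in the reaction. C4 is a quaternary carbon and a stereocentre as drawn. Besides C7 and O9, it bears a methyl group and a benzene ring, and that benzene ring has a methoxy group meta to C4.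

Two bonds break: C7-C4 and O9-C5. These are opposite sides of the four-membered ring, so the ring comes apart into two separate molecules, and no bond forms between atoms that started apart. In the ketene `[CH2:7]=[C:5]=O`, C7-C5 rises to a double bond; C5 keeps its carbonyl oxygen and C7 keeps its two hydrogens. In the aryl methyl ketone `COc1cccc([C:4](C)=[O:9])c1`, C4-O9 rises to a double bond, and C4 now bears the new carbonyl oxygen, the methyl group and the benzene ring. C4 is a stereocentre no longer. The methyl group, the benzene ring and the methoxy group take no part in the bond changes as drawn.

Gas phase, electronic energies, barriers from the reactant at its lowest located minimum; the geometries come from B3LYP-D3(BJ)/def2-SVP. 46.0 kcal/mol at B3LYP/def2-SVP, 45.5 kcal/mol at B3LYP-D3(BJ)/def2-SVP: this step's barrier moves by -0.5 kcal/mol between the two. Over 161 steps of the class, computed alike, that change has a median of -0.6 kcal/mol; its middle eight tenths run from -1.1 kcal/mol to 0.0 kcal/mol: this step lies inside that span. In eight of ten or more of these steps the class's median, added to the barrier at B3LYP/def2-SVP, gave the barrier at B3LYP-D3(BJ)/def2-SVP to within 0.6 kcal/mol: on a next step of the class computed alike allow for that much. For this step the sum is 45.4 kcal/mol and the barrier at B3LYP-D3(BJ)/def2-SVP 45.5 kcal/mol: 0.1 kcal/mol apart, within the allowance. On the same geometries the more reliable ωB97M-V/def2-TZVP gives this step a barrier of 52.7 kcal/mol.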